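`O=[C:7]1[CH:9]=[C:4](c2ccccc2)[C@@H:3]1C1OCCO1`

A phenyl group on C4 and a dioxolane ring on C3, joined through the carbon between its two oxygen atoms, are the groups at the reacting atoms of the step `O=[C:7]1[CH:9]=[C:4](c2ccccc2)[C@@H:3]1C1OCCO1>>O=[C:7]=[CH:9]/[C:4](c1ccccc1)=[CH:3]\C1OCCO1`.

As drawn, from left to right, this step is an electrocyclic ring opening of a cyclobutenone to a vinylketene.

The reactant is a four-membered carbocycle that holds one carbonyl group and one double bond within the ring. Carbonyl carbon C7 bears the oxygen, the drawn ring double bond is C9-C4, and C9 carries a single hydrogen. C3 is the one saturated ring carbon and the one stereocentre of the drawing. The product is an open chain, with C7 at one end of a carbon run through C9 and C4 to C3. C7-C3 breaks, and it is the one bond drawn as breaking: it joined the carbonyl carbon to the saturated carbon that holds the dioxolane ring. No pair of atoms that stands apart in the reactant is bonded in the product. C7-C9 rises to a double bond, and C7 then carries two double bonds, one to oxygen and one to C9, the ketene unit of the product. C4-C3 rises to a double bond. C9-C4 drops to a single bond. C3, now a doubly bonded carbon, is a stereocentre no longer. Across C4-C3 the drawn product has the dioxolane ring cis to C9 and trans to the phenyl group.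

In this class one molecule becomes another; everything here is at B3LYP-D3(BJ)/def2-SVP in the gas phase, the geometries and harmonic frequencies too; a reaction energy here is the product side's energy less the reactant side's, taken between the reactant and the product, each at its lowest located minimum; each species counts as an ideal gas at 1 atm, 298.15 K. This step has an electronic reaction energy of 3.7 kcal/mol; in free energy it stands at 1.6 kcal/mol: a correction of -2.1 kcal/mol. The number of molecules stays the same, so translation and nearly all rotation carry over: the entropy term alone comes to -1.5 kcal/mol; zero-point energy and thermal enthalpy make up the other -0.6 kcal/mol of the correction. Across all classes, over 14,077 computed steps in which one molecule becomes another (none larger than 26 non-hydrogen atoms), the middle one of the corrections is 0.0 kcal/mol; four in five stay between -1.7 kcal/mol and +2.8 kcal/mol; where no class is known, nothing is added to the electronic reaction energy; keep a margin of 2.8 kcal/mol. Among 919 counted steps of this class the median correction is -1.8 kcal/mol; -2.7 kcal/mol to -0.9 kcal/mol holds four in five; the step told here stands inside that range. The class's rule gives a further step's reaction energy in free energy as its electronic reaction energy less 1.8 kcal/mol, give or take 0.9 kcal/mol (how far that range reaches from its median); neither margin says how accurate a reaction energy is at this level: each measures the spread of the correction. On this step the coarser rule adds nothing: 3.7 kcal/mol against 1.6 kcal/mol computed, 2.1 kcal/mol apart, inside the coarser rule's margin of 2.8 kcal/mol. The class's rule yields 3.7 kcal/mol less 1.8 kcal/mol, that is 1.9 kcal/mol, and leaves 0.3 kcal/mol to the computed 1.6 kcal/mol: inside the class's margin of 0.9 kcal/mol; of the two the class's rule lands nearer.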